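I have this reaction, `C=[C:1]=[O:5].C[C:7](C)=[C:6]=O>>C=[C:1]1[O:5][C:6](=O)[C:7]1(C)C`: what has to happen to its bonds, and how high is the barrier?

Two new bonds have to be made, C7-C1 and C6-O5, and no bond has to break outright. C7-C6 drops to a single bond, and C1-O5 drops to a single bond. Let us read these atoms off the two partners. One partner, `C=[C:1]=[O:5]`, is ketene itself: a methylene end, then C1 in the middle, then O5, with a double bond on each side of C1. The other partner, `C[C:7](C)=[C:6]=O`, is dimethylketene: C7 carries the two methyl groups and is double-bonded to C6, and C6 is double-bonded to its own oxygen.

Now trace what each atom becomes. C7 has two methyl carbons and C6 as neighbours, and C1 joins them as its fourth carbon neighbour. C6 keeps its own oxygen as a carbonyl group and takes O5 as a new neighbour. O5 ends up bonded to two carbons, C1 and C6. C1 keeps its double bond to the methylene carbon, and that carbon stands outside the ring. Walk round the product, `C=[C:1]1[O:5][C:6](=O)[C:7]1(C)C`, and you pass C1, O5, C6 and C7 and come back to C1, so the ring has four atoms. It is a lactone, with C6 as its carbonyl carbon and O5 as its ring oxygen. Each partner gives up one double bond as drawn: the carbon-carbon one at C7 and C6 in dimethylketene, the carbon-oxygen one at C1 and O5 in ketene. Every atom of both partners is still there in the product.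

Each number in a solvent rests on single points at the gas-phase geometries, in electronic energy at B3LYP-D3(BJ)/def2-SVP, and is set against the gas phase; the barrier is counted from the complex of the two partners; up to 0.5 kcal/mol counts as about the same. The calculation arrives at a barrier of 21.7 kcal/mol in the gas phase. In the conductor-like model acetonitrile lowers the barrier by 6.2 kcal/mol and toluene lowers it by 3.3 kcal/mol. In SMD acetonitrile lowers the barrier by 6.2 kcal/mol and toluene lowers it by 2.7 kcal/mol. The two continuum models part most for toluene: SMD gives a barrier 0.6 kcal/mol higher than the conductor-like model. The charges are IAO charges. The labelled atoms are C1 and O5 of ketene and C6 and C7 of dimethylketene, and at them C7-C1 forms, C6-O5 forms, C7-C6 drops to a single bond and C1-O5 drops to a single bond. The labelled atoms bear 0.12 e more charge, whatever its sign, at the transition state than at the reactant end of the path. Of every 100 steps computed alike whose labelled atoms bear over 0.10 e more charge, signs aside, at the transition state, acetonitrile in the conductor-like model lowers the barrier in 64, leaves it about the same in 20 and raises it in 16: this step is one of the 64 with the lower barrier; in SMD acetonitrile lowers this step's barrier.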